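`C=C[C:2]#[N+:3][O-:7].C[C:8](c1ncco1)=[O:5]`

Start with the groups at the reacting atoms: a vinyl group sits on C2, and a methyl group and an oxazole ring sit on the carbonyl carbon C8. Here is the reaction as drawn: `C=C[C:2]#[N+:3][O-:7].C[C:8](c1ncco1)=[O:5]>>C=C[C:2]1=[N:3][O:7][C@@:8](C)(c2ncco2)[O:5]1`. The step drawn here, read from left to right, is a 1,3-dipolar cycloaddition of a nitrile oxide to a carbonyl group.

What stands on the left? One molecule, `C=C[C:2]#[N+:3][O-:7]`, is the nitrile oxide, a chain of C2, N3 and O7 with a formal plus charge on N3 and a formal minus charge on O7. The other, `CC(=O)c1ncco1`, is a ketone, with its carbonyl carbon joined to the ring carbon that lies between the nitrogen and the oxygen of the oxazole.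

And on the right? There is one molecule, `C=C[C:2]1=[N:3][O:7][C@@:8](C)(c2ncco2)[O:5]1`, with a new five-membered ring of C2, N3, O7, C8 and O5, and it carries no formal charges. Which bonds are new? C2-O5 forms, and O7-C8 forms. Which are gone? No bond breaks as drawn: C2-N3 is triple on the left and double on the right, and O5-C8 drops to a single bond. C8, now bonded to two ring oxygens, is drawn as a stereocentre.

Reaction energies are differences between the separate, relaxed molecules of the two sides; both levels are run on one set of geometries, from B3LYP-D3(BJ)/def2-SVP; the energies are electronic, in the gas phase. This step's reaction energy is -24.5 kcal/mol at B3LYP/def2-SVP and -29.9 kcal/mol at B3LYP-D3(BJ)/def2-SVP; the shift is -5.4 kcal/mol. Over 73 counted steps of this class, the shift has a median of -5.1 kcal/mol, eight of ten from -5.7 kcal/mol to -4.2 kcal/mol; among those counted, this step lies inside that span. With a further step of this class in hand, the class's rule gives its reaction energy at B3LYP-D3(BJ)/def2-SVP as the one at B3LYP/def2-SVP less 5.1 kcal/mol, allowing 0.9 kcal/mol, as far as that span reaches from the median; the margin is on the shift between the two levels alone, not on how accurate either level is. This step by the rule: -24.5 kcal/mol less 5.1 kcal/mol comes to -29.6 kcal/mol, where B3LYP-D3(BJ)/def2-SVP gives -29.9 kcal/mol; the difference, 0.3 kcal/mol, is inside the margin. With the geometries unchanged, a better level, ωB97M-V/def2-TZVP, gives this step a reaction energy of -38.4 kcal/mol.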